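In `C[C:9](=[CH2:3])[N-:6][N+:5]#[C:1]c1cc(F)cc(F)c1>>C[C:9]1=[N:6][N:5]=[C:1](c2cc(F)cc(F)c2)[CH2:3]1`, C1 carries a phenyl ring with two fluorine atoms, each meta to the point of attachment, and C9 carries a methyl group. As drawn, from left to right, this step is a 1,5-electrocyclisation of an N-vinyl nitrile imine. The reactant holds an open chain of five atoms with its ends at C1 and C3. C3 is a methylene end, joined to C9 by a double bond. C9 is bonded to N6, which bears the formal negative charge, and N6 is bonded to N5, which bears the formal positive charge. N5 is joined to C1 by a triple bond. The ends of the chain meet in the new bond C1-C3, which closes a five-membered ring with two adjacent nitrogen atoms. C9-C3 drops to a single bond, N6-C9 rises to a double bond, and C1-N5 drops to a double bond. The product bears no formal charges, and C3 is a methylene group between C1 and C9. Both barriers are electronic energies in the gas phase, counted from the reactant at its lowest located minimum, on geometries from B3LYP-D3(BJ)/def2-SVP. 17.3 kcal/mol at B3LYP-D3(BJ)/def2-SVP, 16.1 kcal/mol at B3LYP-D3(BJ)/def2-TZVP: this step's barrier moves by -1.2 kcal/mol between the two. That move has a median of -1.2 kcal/mol in its class (104 steps computed alike) and runs from -1.5 kcal/mol to -0.8 kcal/mol in eight of ten: this step lies inside that span. The barrier at B3LYP-D3(BJ)/def2-TZVP of a next step computed alike is estimated by its barrier at B3LYP-D3(BJ)/def2-SVP with the class's median added, give or take 0.4 kcal/mol: of the steps counted, eight of ten or more bear that out. Taken as it is, this step's barrier at B3LYP-D3(BJ)/def2-SVP misses the one at B3LYP-D3(BJ)/def2-TZVP by 1.2 kcal/mol; adding the median gives 16.1 kcal/mol and leaves 0.0 kcal/mol: within the allowance. The 104 steps counted do not include this step.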